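The bonds to make and break can be read from the drawing: `O=[C:9]1[O:1][C@@H:7]2[CH:4]=[CH:10][C@@:8]1(Cl)[C:5](c1ccccn1)=[CH:11]2>>O=[C:9]=[O:1].Cl[c:8]1[cH:10][cH:4][cH:7][cH:11][c:5]1-c1ccccn1`. Two bonds break, C8-C9 and C7-O1, and no new bond forms between atoms that start apart. The reactant has a ring of six carbons holding two carbon-carbon double bonds. Going round it, C8 is joined to C10, C10 to C4 by a double bond, C4 to C7, C7 to C11, C11 to C5 by a double bond, and C5 back to C8. A lactone links C8 to C7 across that ring: C8 carries the carbonyl carbon C9, C7 carries the ring oxygen O1, and C9 and O1 are bonded to each other. C8 has no hydrogen and bears a chlorine atom, while C7 bears a hydrogen. Next to C8, C5 carries a pyridine ring, attached through the ring carbon beside the pyridine nitrogen. C11, next to C7, bears a hydrogen, and C10 and C4 carry one each. C9 leaves with O1 and its carbonyl oxygen as carbon dioxide, and O1-C9 rises to a double bond. The six-carbon ring left behind is a benzene ring. Where the lactone was attached, C8 now bears chlorine as its one group and C7 its hydrogen.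

A card (the numbers of one class's reactions, counted together) of this reaction's class rests on 30 reactions that we have computed ourselves; each is, as drawn, a retro-Diels-Alder loss of carbon dioxide from the bicyclic adduct of a 2-pyrone and an alkyne; all of them start from the adduct of a 2-pyrone with one group at position 3, and a terminal alkyne; their size: 16 to 22 non-hydrogen atoms in all. All energies here are electronic, at ωB97M-V/def2-TZVP//B3LYP-D3(BJ)/def2-SVP in the gas phase, and a barrier is measured from the minimum at the reactant end of the path. The card's median barrier is 18.9 kcal/mol, and eight of ten of its barriers lie between 17.3 kcal/mol and 20.0 kcal/mol. As an estimate for a member left out, the median of the others has a mean absolute error of 0.7 kcal/mol; for 97% of the members it lies within two kcal/mol. This reaction's own estimate, made without it, is 18.9 kcal/mol. For this reaction the calculation gives a barrier of 17.3 kcal/mol. That lies at the lower edge of the span of the card's middle eight tenths, within 0.1 kcal/mol of that end. The estimate came out 1.6 kcal/mol too high, a miss larger than the card's mean error of 0.7 kcal/mol. At the saddle point, eight of ten of the card's reactions show C8-C9 at 1.76 Å to 1.84 Å; estimate 1.79 Å, calculation 1.78 Å; eight of ten of the card's reactions show C7-O1 at 1.86 Å to 1.92 Å; estimate 1.90 Å, calculation 1.89 Å.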